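`CC[S:5]([CH2:7][CH3:3])=[N:1]S(=O)(=O)COC`

The bonds to be made and broken join H3 to N1, H3 to C3 and C7 to S5, and the reaction as drawn holds all three: `CC[S:5]([CH2:7][CH3:3])=[N:1]S(=O)(=O)COC>>[CH2:3]=[CH2:7].CC[S:5][NH:1]S(=O)(=O)COC`. As drawn, from left to right, this step is a syn elimination of a sulfilimine over five centres, the nitrogen taking the beta hydrogen, giving an alkene and a sulfenamide.

What is the one molecule on the left? It is the sulfilimine `CC[S:5]([CH2:7][CH3:3])=[N:1]S(=O)(=O)COC`. S5 bears two ethyl groups and a double bond to N1. The reacting atoms C7 and C3 belong to one of these ethyl groups: C7 is its methylene carbon, bound to S5, and C3 is its methyl carbon, with H3 as one of three hydrogens there.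

What else sits at the reacting atoms? N1 carries a sulfonyl group, and the sulfur of that group bears a methoxymethyl group. The second ethyl group stands on S5. Beyond the bonds in play, C3 and C7 carry hydrogens alone.

What are the two molecules on the right? One is ethene, `[CH2:3]=[CH2:7]`, made up of C3, C7 and their hydrogens. The other is the sulfenamide `CC[S:5][NH:1]S(=O)(=O)COC`, with its one ethyl group on S5 and the sulfonyl group on N1.

Which bonds are new, and which are gone? H3-N1 forms on the product side. H3-C3 breaks, and C7-S5 breaks. C3-C7 rises to a double bond. The sulfur-nitrogen bond is drawn double in the sulfilimine and single in the sulfenamide.

The class is one in which one molecule becomes two; a single level serves throughout, B3LYP-D3(BJ)/def2-SVP in the gas phase, for geometries and harmonic frequencies too; each reaction energy is the difference between the separate, relaxed molecules of the two sides: what the product side has, less what the reactant side has; 298.15 K, every species an ideal gas at 1 atm; the entropy term means minus the temperature times the entropy of the product side less that of the reactant side, so lost entropy shows as a plus. This step has an electronic reaction energy of 3.5 kcal/mol; in free energy it stands at -11.1 kcal/mol: a correction of -14.6 kcal/mol. The entropy term alone comes to -12.4 kcal/mol: two molecules move and turn freely where one did, and what was vibration is now free motion; zero-point energy and thermal enthalpy make up the other -2.2 kcal/mol of the correction. Leaving the class aside and counting all 8,900 computed steps in which one molecule becomes two, none larger than 27 non-hydrogen atoms, -15.2 kcal/mol is the median correction, and from -17.1 kcal/mol to -13.4 kcal/mol lie four in five; where no class is known, the rule by the count of molecules serves: take 15.2 kcal/mol off the electronic reaction energy and keep a margin of 1.9 kcal/mol. The margin is too narrow for some kinds of splitting, though, which take off about 18 kcal/mol. Taken by itself, this class has 95 counted steps with a median correction of -13.7 kcal/mol, and -15.0 kcal/mol to -13.3 kcal/mol holds four in five; the step told here stands inside that range. The class's rule gives a further step's reaction energy in free energy as its electronic reaction energy less 13.7 kcal/mol, and its margin is 1.3 kcal/mol, that range's farthest reach from its median, which covers at least four in five of the counted steps; the two margins come from how far the corrections scatter; the error of the level itself is in neither. The rule by the count of molecules, worked on this step, gives -11.7 kcal/mol where the calculation has -11.1 kcal/mol: 0.6 kcal/mol apart, inside that rule's margin of 1.9 kcal/mol. The class's rule on this step: 3.5 kcal/mol less 13.7 kcal/mol gives -10.2 kcal/mol, which lies 0.9 kcal/mol from the computed -11.1 kcal/mol, inside the class's margin of 1.3 kcal/mol; of the two the rule by the count of molecules lands nearer.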